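The question is which bonds change, and between which atoms, in the step `C[N+:4]([B-:1](F)(F)[CH2:8][CH:9]=[CH2:3])=[CH2:6]>>C[N:4]([B:1](F)F)[CH2:6][CH2:3][CH:9]=[CH2:8]`.

The step drawn here, read from left to right, is a transfer of the allyl group from boron to the imine carbon within the adduct of an allylborane with an imine, over a ring of six, giving an aminoborane.

In the reactant, B1 carries the formal negative charge, two fluorine atoms and the allyl group, bound through its methylene carbon C8, and it is bonded to N4. N4 bears the formal positive charge, a methyl group and a double bond to the methylene carbon C6. The other end of the allyl group is the methylene carbon C3, double-bonded to the methine carbon C9. The new bond C3-C6 forms between these two methylene ends, and C8-B1 breaks. C9-C8 rises to a double bond. C3-C9 drops to a single bond, and N4-C6 drops to a single bond. The product has no formal charges: N4 bears the methyl group, the boron with its two fluorine atoms, and an unbranched chain of four carbons, C6, C3, C9 and C8, with C8 as a methylene end.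

The structures are the gas-phase ones throughout, and a solvent model is laid on them in single-point calculations; every barrier here is an electronic energy at B3LYP-D3(BJ)/def2-SVP; as its zero a barrier has the reactant at its lowest located minimum.

This step has a barrier of 11.4 kcal/mol in the gas phase and one of 14.0 kcal/mol in a conductor-like polarizable continuum model of acetonitrile: the change of medium shifts the barrier by +2.6 kcal/mol.

Taking the 81 counted steps of the class together, eight of ten shifts lie from +0.9 kcal/mol to +3.2 kcal/mol, around a median of +2.1 kcal/mol; this step, itself counted, lies within that span.

With a further step of the class in view, the estimate of the barrier in the conductor-like model of acetonitrile is the value in the gas phase plus 2.1 kcal/mol; that estimate has a margin of 1.2 kcal/mol, the farthest that the span runs from its median; the margin speaks of the shift alone and leaves open whether the continuum model is right; at 1.2 kcal/mol the margin is over half of the median's 2.1 kcal/mol: the rule says which way the barrier shifts rather than how far.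

With this step's own numbers the rule reads 11.4 kcal/mol plus 2.1 kcal/mol, or 13.5 kcal/mol; in the conductor-like model of acetonitrile the calculation finds 14.0 kcal/mol, and that leaves 0.5 kcal/mol, inside the margin; with nothing added the gap would be 2.6 kcal/mol. The path computed for this step runs through the boat saddle point.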